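Question: for the step `C=C[CH2:7][N:1](O)[N:9]=O>>[H]/[O+]=[N:1]\[N:9]([O-])[CH2:7]C=C`, how high is the barrier, how long are the two changing bonds at the saddle point, and where on the path does the transition state lie?

On seeing the structures, the forecaster thought of a shift of one carbon between two neighbouring nitrogen atoms. The drawn reactant `C=C[CH2:7][N:1](O)[N:9]=O` carries the allyl methylene C7 on N1, the nitrogen that also bears the hydroxyl group, and N1 is joined directly to the nitroso nitrogen N9. In the drawn product `[H]/[O+]=[N:1]\[N:9]([O-])[CH2:7]C=C` the same carbon sits on N9. C7-N1 breaks and C7-N9 forms, and no other bond forms or breaks.

The forecaster reasoned that one carbon taking part in both bonds, with the two nitrogen atoms directly joined, would have to bridge N1 and N9 at the transition state. It expected both carbon-nitrogen distances to be stretched beyond ordinary bonding lengths there. The forecaster argued that a saturated carbon would have to keep partial bonds to both nitrogen atoms through a single orbital, and that the nitrogen lone pairs would give little assistance. The forecaster thought the allyl group could spread some of the electron deficiency or surplus of the detaching fragment over its three carbon atoms, and that the hydroxyl group could feed electron density into N1. Even with this help, the climb was expected to be costly. The forecaster pictured the breaking bond as the longer of the two stretched bonds. The forecaster judged that so nearly symmetric a bridge should place the transition state centrally on the path.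

Now to what the calculation gives, beginning with geometry. The bond that has to go starts from a C7-N1 distance of 1.44 Å at the reactant end of the path. At the saddle point the optimised structure has a C7-N1 distance of 2.27 Å at the transition state. On this distance, the forecast of 2.10 Å for C7-N1 was 0.17 Å too short. The new bond is met as a C7-N9 distance of 2.15 Å, and it ends as a C7-N9 distance of 1.47 Å at the product end of the path. The blind forecast of 2.05 Å for C7-N9 at the transition state was 0.10 Å too short, which counts as a hit.

The next thing to ask is how far each bond has come in electronic terms. A word on definitions belongs here: bond orders are Wiberg bond orders in the IAO basis and charges are IAO charges, at B3LYP-D3(BJ)/def2-SVP. The bridging carbon is tied to its two partners by C7-N1 with a bond order of 0.24 at the transition state and C7-N9 with a bond order of 0.26. Expressed as progress, C7-N1 has covered 76% of the way to its product bond order, while C7-N9 has covered 28% of the way to its product bond order. In the computed path along the path C7-N1 changes before C7-N9. Over both bonds, the two forming and breaking bonds have made 52% of their change in bond order on average at the transition state. Regarding the place of the saddle point on the path, the blind forecast that the transition state would be central holds: the transition state is central.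

The charges on the three atoms of the bridge can be followed as well. N1 goes from a charge of 0.17 e on N1 at the reactant end of the path to a charge of 0.01 e on N1 at the transition state. C7 carries a charge of -0.14 e on C7 at the reactant end of the path and a charge of -0.15 e on C7 at the transition state. N9 has a charge of 0.09 e on N9 at the reactant end of the path and a charge of 0.09 e on N9 at the transition state.

There remains the energy, and its convention comes before any value: energies are given in electronic energy at ωB97M-V/def2-TZVP//B3LYP-D3(BJ)/def2-SVP in the gas phase, unless something else is named, and a barrier is counted from the minimum at the reactant end of the path. Between the two ends, the computed result is a reaction energy in electronic energy between the minima at the two ends of the path at ωB97M-V/def2-TZVP//B3LYP-D3(BJ)/def2-SVP in the gas phase that comes to -1.7 kcal/mol. For the height of the saddle point, the method used for the geometry itself yields a 45.9 kcal/mol barrier in electronic energy above the minimum at the reactant end of the path at B3LYP-D3(BJ)/def2-SVP in the gas phase. A second functional on the same geometries yields a 50.1 kcal/mol barrier in electronic energy above the minimum at the reactant end of the path at M06-2X/def2-TZVP//B3LYP-D3(BJ)/def2-SVP in the gas phase. The answer to the opening question is a 49.0 kcal/mol barrier in electronic energy above the minimum at the reactant end of the path at ωB97M-V/def2-TZVP//B3LYP-D3(BJ)/def2-SVP in the gas phase. Against that value, the blind forecast of 40.0 kcal/mol for the barrier in electronic energy above the minimum at the reactant end of the path at ωB97M-V/def2-TZVP//B3LYP-D3(BJ)/def2-SVP in the gas phase was 9.0 kcal/mol too low.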